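`CC(C)(C)[CH2:8][CH2:1][N+:7](C)(C)[O-:6]`

Notes for later. The bonds to keep straight on this one are H8-O6, H8-C8 and C1-N7, all read off the drawing: `CC(C)(C)[CH2:8][CH2:1][N+:7](C)(C)[O-:6]>>CC(C)(C)[CH:8]=[CH2:1].C[N:7](C)[OH:6]`. As drawn, from left to right, this step is a Cope elimination.

The left side is a single molecule, `CC(C)(C)[CH2:8][CH2:1][N+:7](C)(C)[O-:6]`, an amine oxide. N7 carries the formal positive charge and O6 the formal negative charge. Besides O6 and C1, N7 holds two methyl groups. C1 is a methylene carbon bonded to N7 and to C8. C8 is a second methylene carbon, and it bears H8, one further hydrogen and a tert-butyl group.

The right side has two separate molecules. One is `[CH2:1]=[CH:8]C(C)(C)C`, an alkene with C1 as its methylene end and the tert-butyl group on C8. The other is `C[N:7](C)[OH:6]`, a neutral hydroxylamine with the former H8 on O6 as its hydroxyl hydrogen.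

Going through the changes: one bond forms and two break. H8-O6 is the new bond. H8-C8 breaks, and H8 ends up on oxygen instead of carbon. C1-N7 breaks as well, and the carbon chain parts from nitrogen, giving two molecules from one. C8-C1 rises to a double bond. The formal charges on N7 and O6 are gone on the product side, and C8 ends up with one hydrogen.

Each reaction energy is the difference between the separate, relaxed molecules of the two sides: what the product side has, less what the reactant side has; in this class one molecule becomes two; energies, geometries and harmonic frequencies alike come from B3LYP-D3(BJ)/def2-SVP, gas phase. The electronic reaction energy of this step, 6.2 kcal/mol, becomes 2.4 kcal/mol with zero-point energy: the correction amounts to -3.8 kcal/mol. Splitting one molecule into two turns some vibrations into free motion; each vibration holds zero-point energy even at absolute zero, and the product side carries less of that energy. For the 8,144 computed steps of whatever class in which one molecule becomes two, the largest with 24 non-hydrogen atoms, the median correction is -3.8 kcal/mol, four in five from -5.0 kcal/mol to -2.4 kcal/mol; without a class to go by, the estimate is the electronic reaction energy less 3.8 kcal/mol, give or take 1.4 kcal/mol. In this one class 66 steps are counted: median correction -4.0 kcal/mol, four fifths of them between -4.3 kcal/mol and -3.6 kcal/mol; the step told here stands inside that range. To estimate the reaction energy with zero-point energy of a further step of this class, take 4.0 kcal/mol off its electronic reaction energy and allow 0.4 kcal/mol, that range's farthest reach from its median; both margins are on the correction between the two kinds of energy, neither on the level's own error. On this step the rule by the count of molecules gives 2.4 kcal/mol, which is the computed value to the tenth. With the class's median instead, 6.2 kcal/mol less 4.0 kcal/mol makes 2.2 kcal/mol, 0.2 kcal/mol away from the computed 2.4 kcal/mol, inside the class's margin of 0.4 kcal/mol; on this step the rule by the count of molecules is the closer of the two.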